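Which bonds have to be made and broken in `C[C@H:1]1[CH:5]=[C:3](C(=O)C(F)(F)F)[O:9]1>>C/[CH:1]=[CH:5]/[C:3](C(=O)C(F)(F)F)=[O:9]`? The step drawn here, read from left to right, is a four-electron ring opening of a 2H-oxete. You have one bond to break, O9-C1, and you find it in the reactant, a four-membered ring running through C1, C5, C3 and O9. What is made? No bond joins two atoms that were apart; the changes lie between neighbours. C5-C1 rises to a double bond, O9-C3 rises to a double bond, and C3-C5 drops to a single bond. What sits at the reacting atoms? C1 carries the methyl group and one hydrogen, and it is the stereocentre of the reactant. C5 carries one hydrogen. C3 carries the trifluoroacetyl group. O9 has no substituent of its own. And the product, `C/[CH:1]=[CH:5]/[C:3](=[O:9])C(=O)C(F)(F)F`? You are looking at an open chain, drawn trans about C1 and C5, in which the carbonyl at C3 is directly bonded to the carbonyl of the trifluoroacetyl group. The zero of every barrier is the reactant at its lowest located minimum; every barrier here is an electronic energy at B3LYP-D3(BJ)/def2-SVP; every structure stays as optimised in the gas phase; a solvent model changes the energy alone. This step's barrier stands at 22.1 kcal/mol in a conductor-like polarizable continuum model of acetonitrile and at 22.2 kcal/mol in the SMD (solvation model based on density) continuum model of acetonitrile; the shift with the change of model is +0.1 kcal/mol. Taking the 318 counted steps of the class together, the shift of the barrier has +0.3 kcal/mol as its median and +0.1 kcal/mol to +0.5 kcal/mol as the span of eight in ten; this step, itself counted, lies at the lower edge of that span. Turning to a further step of this class, the barrier in the SMD model of acetonitrile is estimated as the one in the conductor-like model of acetonitrile plus 0.3 kcal/mol, plus or minus 0.2 kcal/mol, the farthest that the span runs from its median; the margin tells how well the one model's barrier can stand in for the other's, nothing on either model's accuracy; at 0.2 kcal/mol the margin is over half of the median's 0.3 kcal/mol: the rule says which way the barrier shifts rather than how far. For the step at hand, 22.1 kcal/mol plus 0.3 kcal/mol gives 22.4 kcal/mol; in the SMD model of acetonitrile the calculation finds 22.2 kcal/mol, so that 0.2 kcal/mol lies between the two, inside the margin; the barrier in the conductor-like model of acetonitrile, left as it is, lies 0.1 kcal/mol from the value computed in the SMD model of acetonitrile: nearer than the rule's estimate.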